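The forecaster thought straight away of the charges in `CO[C:4](=O)[CH-:8][N+:3](C)(C)[CH2:2][C:7](OC(F)(F)F)=[CH2:6]>>CO[C:4](=O)[C@H:8]([CH2:6][C:7](OC(F)(F)F)=[CH2:2])[N:3](C)C`. It reasoned that the nitrogen would lose its positive charge and end as a neutral dimethylamino group.

As drawn, from left to right, this step is a [2,3]-sigmatropic rearrangement of an allylic sulfonium or ammonium ylide.

Let us read the drawing on the board before going on. N3 carries the positive formal charge and C8 the negative one, and C8 is bonded to N3 and to the ester carbon C4. C2 links N3 to C7, and C7 bears the trifluoromethoxy group and the double bond to C6. Across the drawing, C6-C8 forms and C2-N3 breaks. C6-C7 drops to a single bond and C7-C2 rises to a double bond.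

The forecaster concluded that the step should be strongly exothermic, and it expected an early transition state for that reason. The forecaster argued that the ester group on C8 should stabilise the ylide and raise the barrier somewhat. The trifluoromethoxy group might slow attack at C6 slightly, and its inductive pull should compensate by easing the charge developing at C2. The forecaster pictured C2-N3 only moderately stretched at the transition state, and it pictured C6-C8 still long. The forecaster concluded with figures for the barrier above the ylide minimum and for both lengths.

Now we turn to the calculation, and we take the geometry before any energy. The saddle point has a single imaginary frequency of 291i cm-1. We start with the bond that breaks, which begins with C2-N3 measuring 1.54 Å at the reactant end of the path. The optimised structure then has C2-N3 measuring 1.86 Å at the transition state. The forecast of 2.05 Å for C2-N3 is 0.19 Å longer than the calculated value.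

The bond that forms comes next. The finished bond comes to C6-C8 measuring 1.56 Å at the product end of the path. Back up the path, the calculation has C6-C8 measuring 3.02 Å at the transition state. The forecast of 2.30 Å for C6-C8 is 0.72 Å shorter than the calculated value.

How far has each bond come? We need a common measure for that question, and here charges are IAO charges and bond orders are Wiberg bond orders in the IAO basis, at B3LYP-D3(BJ)/def2-SVP. On the two bonds in question we read C2-N3 with a bond order of 0.58 at the transition state and C6-C8 with a bond order of 0.08. Around C7 the computed structure has C7-C2 with a bond order of 1.16 and C6-C7 with a bond order of 1.73. On the ester side we find C8-C4 with a bond order of 1.22. The ylide carbon starts with a charge of -0.43 e on C8 at the reactant end of the path, and then we have a charge of -0.32 e on C8 at the transition state. Put as progress, C2-N3 has covered 35% of the way to its product bond order, and C6-C8 has covered 8% of the way to its product bond order. On average the two forming and breaking bonds stand at 21% of their change in bond order. As for the place of the saddle point on the path, the blind forecast that the transition state would be early holds: the saddle point is early.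

What does the path look like as a whole? The path has a single stage. In the motion across the saddle point, of the stretching of the two forming and breaking bonds in the imaginary mode, C2-N3 makes up 93%.

That leaves the energies, and we fix our convention now: energies are given in electronic energy at ωB97M-V/def2-TZVP//B3LYP-D3(BJ)/def2-SVP in the gas phase and a barrier is counted from the minimum at the reactant end of the path, unless something else is named. Over the whole step the calculation gives a -39.8 kcal/mol reaction energy at ωB97M-V/def2-TZVP//B3LYP-D3(BJ)/def2-SVP in the gas phase, in electronic energy, between the minima at the two ends of the path. Does a surrounding medium touch the climb? For the polar of the two media on our list, at B3LYP-D3(BJ)/def2-SVP, in electronic energy, the SMD (solvation model based on density) continuum model of acetonitrile in place of the gas phase moves the barrier, counted from the reactant at its lowest located minimum, by 0.0 kcal/mol: the two values count as about the same. For the other one, at B3LYP-D3(BJ)/def2-SVP, in electronic energy, the SMD (solvation model based on density) continuum model of toluene in place of the gas phase moves the barrier, counted from the reactant at its lowest located minimum, by 0.0 kcal/mol: the two values count as about the same. How high is the climb across the levels we have on the board? The barrier in electronic energy above the minimum at the reactant end of the path in the gas phase, always with the saddle point and the minima on both sides as optimised at B3LYP-D3(BJ)/def2-SVP, comes to 3.9 kcal/mol at B3LYP-D3(BJ)/def2-SVP, 3.5 kcal/mol at B3LYP-D3(BJ)/6-31G(d), 9.9 kcal/mol at M06-2X/6-311+G(d,p), 9.1 kcal/mol at ωB97X-D/def2-TZVP and 10.7 kcal/mol at ωB97M-V/def2-TZVP. The blind forecast of 19.0 kcal/mol for the barrier in electronic energy above the minimum at the reactant end of the path at ωB97M-V/def2-TZVP//B3LYP-D3(BJ)/def2-SVP in the gas phase lies 8.3 kcal/mol over the calculated value.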